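Start with the groups on the reacting atoms in `c1coc(-[c:6]2nc[cH:5][n:8][n:3]2)n1.CC(C)(Br)[C:1]#[CH:7]>>CC(C)(Br)[c:1]1[cH:5]cn[c:6](-c2ncco2)[cH:7]1.[N:3]#[N:8]`. In the triazine ring, C6 carries a five-membered ring with oxygen and nitrogen, attached through the carbon that stands between those two atoms. C5 carries hydrogen and is bonded to N8, N8 is bonded to N3, and N3 is bonded to C6. On the alkyne, C7 carries hydrogen, and C1 carries a carbon with two methyl groups and a bromine atom.

What has to change? Two bonds must form and two must break. C5-C1 forms and C6-C7 forms. C5-N8 breaks and N3-C6 breaks. N3 and N8 leave as dinitrogen, and the six-membered ring of the product holds C1, C5, C6 and C7 along with the remaining carbon and nitrogen of the triazine. The saddle point of this step and the minima on both sides were optimised at B3LYP-D3(BJ)/def2-SVP. The step drawn here, read from left to right, is a Diels-Alder reaction of a triazine or pyridazine with an alkyne in which dinitrogen leaves in the same kinetic step. From the saddle point the path followed at this level leads down to the aromatic ring and dinitrogen and passes the bicyclic adduct's geometry without stopping at a minimum.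

Every further level here is a single point on those optimised structures. How high is the barrier, level by level? What does the reaction energy come to? And how far does each barrier stand from the one at the level of the optimisation?

What follows is electronic energy at B3LYP-D3(BJ)/def2-SVP in the gas phase, with each barrier counted from the separated molecules, wherever nothing else is named.

The barrier comes first. The reference for everything below is a 17.9 kcal/mol barrier in electronic energy above the separated molecules at B3LYP-D3(BJ)/def2-SVP in the gas phase. The opening single point brings a 28.7 kcal/mol barrier in electronic energy above the separated molecules at B3LYP/6-31G(d)//B3LYP-D3(BJ)/def2-SVP in the gas phase. Its companion in the same basis set brings a 17.4 kcal/mol barrier in electronic energy above the separated molecules at B3LYP-D3(BJ)/6-31G(d)//B3LYP-D3(BJ)/def2-SVP in the gas phase. The next two single points share a basis set with each other, and the calculation has a 21.8 kcal/mol barrier in electronic energy above the separated molecules at M06-2X/def2-TZVP//B3LYP-D3(BJ)/def2-SVP in the gas phase for one of them. For the other it has a 17.8 kcal/mol barrier in electronic energy above the separated molecules at PBE0-D3(BJ)/def2-TZVP//B3LYP-D3(BJ)/def2-SVP in the gas phase. The final level goes back to the basis set of the optimisation, with a 20.9 kcal/mol barrier in electronic energy above the separated molecules at ωB97X-D/def2-SVP//B3LYP-D3(BJ)/def2-SVP in the gas phase.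

What separates the two ends of the step? The reference comes with a reaction energy that comes to -103.9 kcal/mol in electronic energy between the separate, relaxed molecules of the two sides at B3LYP-D3(BJ)/def2-SVP in the gas phase. The opening pair of single points shows a reaction energy that comes to -98.7 kcal/mol in electronic energy between the separate, relaxed molecules of the two sides at B3LYP/6-31G(d)//B3LYP-D3(BJ)/def2-SVP in the gas phase and a reaction energy that comes to -103.7 kcal/mol in electronic energy between the separate, relaxed molecules of the two sides at B3LYP-D3(BJ)/6-31G(d)//B3LYP-D3(BJ)/def2-SVP in the gas phase. The second pair shows a reaction energy that comes to -105.1 kcal/mol in electronic energy between the separate, relaxed molecules of the two sides at M06-2X/def2-TZVP//B3LYP-D3(BJ)/def2-SVP in the gas phase and a reaction energy that comes to -104.2 kcal/mol in electronic energy between the separate, relaxed molecules of the two sides at PBE0-D3(BJ)/def2-TZVP//B3LYP-D3(BJ)/def2-SVP in the gas phase. The final level comes with a reaction energy that comes to -106.2 kcal/mol in electronic energy between the separate, relaxed molecules of the two sides at ωB97X-D/def2-SVP//B3LYP-D3(BJ)/def2-SVP in the gas phase.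

That leaves the distance of each barrier from the reference, taken in the same order. For the opening single point, set against B3LYP-D3(BJ)/def2-SVP, B3LYP/6-31G(d)//B3LYP-D3(BJ)/def2-SVP raises the barrier, counted from the separated molecules, by 10.8 kcal/mol; both barriers are in electronic energy in the gas phase. For its companion, set against B3LYP-D3(BJ)/def2-SVP, B3LYP-D3(BJ)/6-31G(d)//B3LYP-D3(BJ)/def2-SVP moves the barrier, counted from the separated molecules, by 0.5 kcal/mol: the two values count as about the same; both barriers are in electronic energy in the gas phase. In the second pair, set against B3LYP-D3(BJ)/def2-SVP, M06-2X/def2-TZVP//B3LYP-D3(BJ)/def2-SVP raises the barrier, counted from the separated molecules, by 3.9 kcal/mol; both barriers are in electronic energy in the gas phase. For the other member of that pair, set against B3LYP-D3(BJ)/def2-SVP, PBE0-D3(BJ)/def2-TZVP//B3LYP-D3(BJ)/def2-SVP moves the barrier, counted from the separated molecules, by 0.1 kcal/mol: the two values count as about the same; both barriers are in electronic energy in the gas phase. And for the final level, set against B3LYP-D3(BJ)/def2-SVP, ωB97X-D/def2-SVP//B3LYP-D3(BJ)/def2-SVP raises the barrier, counted from the separated molecules, by 3.0 kcal/mol; both barriers are in electronic energy in the gas phase.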